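The starting molecule `c1c[cH:5]c([NH2:8])o1` is a five-membered ring of four carbon atoms and one oxygen atom. An amino group, with nitrogen N8, sits on the ring carbon next to the oxygen. C5 is the neighbour of that carbon on the other side, and it bears the hydrogen H5. N8 and C5 are thus separated by one ring carbon.

What has to happen to reach `C1=[C:5]=C([NH3+:8])O[CH-]1`? Comparing the two drawings, the hydrogen H5 changes its place. The bond C5-H5 breaks, and the bond N8-H5 forms. The nitrogen is then drawn with three hydrogen atoms and a positive formal charge, C5 is left with no hydrogen and two double bonds, and the carbon next to the ring oxygen on the other side carries a negative formal charge. The whole step reads `c1c[cH:5]c([NH2:8])o1>>C1=[C:5]=C([NH3+:8])O[CH-]1`.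

Which atoms take part at the saddle point? H5 travels from C5 to N8 past the carbon that joins them, so the reacting atoms at the saddle point form a ring of four atoms: C5, H5, N8 and the carbon between.

Two things are open. How high does the saddle point lie above the starting molecule? And how does that height move when the same structures are evaluated with other functionals and another basis set?

A convention comes ahead of any energy: barriers are counted from the minimum at the reactant end of the path; unless something else is named they are given in electronic energy, in the gas phase, at B3LYP-D3(BJ)/def2-SVP. The saddle point and the minima on both sides of it were optimised there, and every other level is a single point on those structures.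

How high is the climb on the home ground? The calculation gives a barrier of 88.3 kcal/mol in electronic energy above the minimum at the reactant end of the path at B3LYP-D3(BJ)/def2-SVP in the gas phase.

What do the other levels give for the climb? The calculation gives a barrier of 88.3 kcal/mol in electronic energy above the minimum at the reactant end of the path at B3LYP/def2-SVP//B3LYP-D3(BJ)/def2-SVP in the gas phase. Next comes a barrier of 88.5 kcal/mol in electronic energy above the minimum at the reactant end of the path at M06-2X/def2-TZVP//B3LYP-D3(BJ)/def2-SVP in the gas phase. The third single point yields a barrier of 87.7 kcal/mol in electronic energy above the minimum at the reactant end of the path at ωB97M-V/def2-TZVP//B3LYP-D3(BJ)/def2-SVP in the gas phase.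

Where does the product end of the path lie? At the geometry's own level the calculation gives a reaction energy of 80.8 kcal/mol in electronic energy between the minima at the two ends of the path at B3LYP-D3(BJ)/def2-SVP in the gas phase. The same functional with the dispersion term left out yields a reaction energy of 80.6 kcal/mol in electronic energy between the minima at the two ends of the path at B3LYP/def2-SVP//B3LYP-D3(BJ)/def2-SVP in the gas phase. Then comes a reaction energy of 77.8 kcal/mol in electronic energy between the minima at the two ends of the path at M06-2X/def2-TZVP//B3LYP-D3(BJ)/def2-SVP in the gas phase. The remaining level gives a reaction energy of 77.2 kcal/mol in electronic energy between the minima at the two ends of the path at ωB97M-V/def2-TZVP//B3LYP-D3(BJ)/def2-SVP in the gas phase.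

How does the barrier shift against the geometry's own level? According to the calculation, going from B3LYP-D3(BJ)/def2-SVP to B3LYP/def2-SVP//B3LYP-D3(BJ)/def2-SVP, in electronic energy in the gas phase, moves the barrier, counted from the minimum at the reactant end of the path, by 0.0 kcal/mol, which counts as about the same. For the second level, going from B3LYP-D3(BJ)/def2-SVP to M06-2X/def2-TZVP//B3LYP-D3(BJ)/def2-SVP, in electronic energy in the gas phase, moves the barrier, counted from the minimum at the reactant end of the path, by 0.2 kcal/mol, which counts as about the same. For the third, going from B3LYP-D3(BJ)/def2-SVP to ωB97M-V/def2-TZVP//B3LYP-D3(BJ)/def2-SVP, in electronic energy in the gas phase, moves the barrier, counted from the minimum at the reactant end of the path, by 0.6 kcal/mol, which counts as about the same.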